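Notes on the four ways a fluorinated diene can meet an aldehyde. Start with what is drawn. In `F/[CH:5]=[CH:9]/[CH:1]=[CH2:6]` the fluorine sits on C5, at one end of the four-carbon chain, and C6 at the other end is a bare methylene end. In `CC(C)[CH:3]=[O:2]` the isopropyl group sits on C3, the carbonyl carbon, and O2 is the carbonyl oxygen.

Every path closes a six-membered ring, and two bonds form on each. The fork is which end of the chain takes which atom. On the ortho paths C5-C3 and C6-O2 form, C9-C1 rises to a double bond, and C5-C9, C1-C6 and C3-O2 each drop to a single bond. On the meta paths C6-C3 and C5-O2 form, C1-C9 rises to a double bond, and C6-C1, C9-C5 and C3-O2 each drop to a single bond. Each pair then splits by name, into exo and endo. By name and product: exo ortho gives `CC(C)[C@H]1OCC=C[C@@H]1F`, endo ortho gives `CC(C)[C@@H]1OCC=C[C@@H]1F`, endo meta gives `CC(C)[C@@H]1CC=C[C@H](F)O1`, and exo meta gives `CC(C)[C@@H]1CC=C[C@@H](F)O1`.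

The forecaster reasoned that the fluorine on C5 would feed lone-pair density into the diene and put the largest coefficient of the occupied orbital on C6. It reasoned that C3 would be the electrophilic end of the carbonyl, so pairing C6 with C3 and O2 with C5 should be the matched choice. The forecaster thought that the ortho combination would join two substituted carbons and would leave oxygen bonding poorly at the unsubstituted end. The forecaster judged that both meta paths should lie below both ortho paths. For endo against exo, the forecaster thought that the endo arrangement would cost more than it gained, and that exo should come slightly lower in each pair. The forecaster expected barriers rising from exo meta through endo meta and exo ortho to endo ortho.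

What follows is electronic energy at ωB97M-V/def2-TZVP on geometries from B3LYP-D3(BJ)/def2-SVP in the gas phase wherever nothing else is named, with each barrier counted from the separated molecules. Now the four barriers. The blind forecast that the barriers would rise in the order the exo meta path, the endo meta path, the exo ortho path and the endo ortho path does not hold: in rising order of the barrier in electronic energy above the separated molecules at ωB97M-V/def2-TZVP//B3LYP-D3(BJ)/def2-SVP in the gas phase: the endo meta path, 22.9 kcal/mol; the exo meta path, 24.2 kcal/mol; the endo ortho path, 28.1 kcal/mol, and the exo ortho path, 28.4 kcal/mol, about the same.

Next, the saddle points themselves. Each has its reacting atoms in a ring of six. For how far the new bonds have come, by bond order is meant the Wiberg bond order in the IAO basis, at B3LYP-D3(BJ)/def2-SVP.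

Take the ortho pair. The exo ortho saddle point shows lengths of 2.06 Å for C5-C3 and 2.01 Å for C6-O2 at the transition state of the exo ortho path. There, C5-C3 stands at 45% of its change in bond order, and C6-O2 stands at 37% of its change in bond order. The endo ortho saddle point has lengths of 2.07 Å for C5-C3 and 1.99 Å for C6-O2 at the transition state of the endo ortho path. There, C5-C3 stands at 45% of its change in bond order, and C6-O2 stands at 39% of its change in bond order.

Now the meta pair, with its other set of new bonds. The endo meta saddle point shows lengths of 2.06 Å for C6-C3 and 2.02 Å for C5-O2 at the transition state of the endo meta path. There, C6-C3 stands at 46% of its change in bond order, and C5-O2 stands at 32% of its change in bond order. The exo meta saddle point has lengths of 2.06 Å for C6-C3 and 2.03 Å for C5-O2 at the transition state of the exo meta path. There, C6-C3 stands at 46% of its change in bond order, and C5-O2 stands at 31% of its change in bond order.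

Where do these saddle points stand along their paths? The transition state of the exo meta path is early, and the transition state of the endo meta path is early. On the other side of the fork, the transition state of the endo ortho path is central, and the transition state of the exo ortho path is central.

Back to the energies, pair by pair. In the meta pair, the endo meta path is favoured over the exo meta path, of the paths computed. In numbers, the barrier in electronic energy above the separated molecules at ωB97M-V/def2-TZVP//B3LYP-D3(BJ)/def2-SVP in the gas phase of the endo meta path lies 1.3 kcal/mol below that of the exo meta path. Across the fork, the barrier in electronic energy above the separated molecules at ωB97M-V/def2-TZVP//B3LYP-D3(BJ)/def2-SVP in the gas phase of the endo meta path lies 5.2 kcal/mol below that of the endo ortho path. A check on the meta pair at the geometry's own level: the calculation comes to a 19.3 kcal/mol barrier in electronic energy above the separated molecules at B3LYP-D3(BJ)/def2-SVP in the gas phase on the exo meta path. Its partner there has an 18.3 kcal/mol barrier in electronic energy above the separated molecules at B3LYP-D3(BJ)/def2-SVP in the gas phase on the endo meta path.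

Now the products. In rising order of the reaction energy in electronic energy between the separate, relaxed molecules of the two sides at ωB97M-V/def2-TZVP//B3LYP-D3(BJ)/def2-SVP in the gas phase: the exo meta path, -36.2 kcal/mol; the endo meta path, -33.9 kcal/mol; the endo ortho path, -27.4 kcal/mol, and the exo ortho path, -27.3 kcal/mol, about the same.

Does the reaction energy go along with the barrier here?

Among the four paths, in four of the five pairs that differ in both, the lower barrier in electronic energy above the separated molecules at ωB97M-V/def2-TZVP//B3LYP-D3(BJ)/def2-SVP in the gas phase goes with the lower reaction energy between the separate, relaxed molecules of the two sides, in the other one with the higher.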